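Student: I see an alkyne and a sulfenic acid in this step. Which bonds change, where does the transition state lie, and how high is the barrier?

Tutor: Let us begin with the drawing and read it slowly, because it tells us plenty by itself. The reaction as drawn is `Fc1ccccc1[C:2]#[CH:6].C[S:9][OH:1]>>C[S@:9]([C:2](c1ccccc1F)=[CH2:6])=[O:1]`.

On the left stands the alkyne `Fc1ccccc1[C:2]#[CH:6]`. Its inner carbon, C2, carries the benzene ring, and the ring carbon next to the one joined to C2 carries a fluorine. Its outer carbon, C6, carries one hydrogen and is otherwise joined only to C2. Beside it stands the sulfenic acid `C[S:9][OH:1]`. There S9 carries a methyl group and O1, and O1 carries H1. On the right, in `C[S@:9]([C:2](c1ccccc1F)=[CH2:6])=[O:1]`, S9 is joined to C2, to the methyl group and to O1, and the former H1 stands on C6 beside the hydrogen that C6 had from the start.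

Now read across and count. Two bonds form, C6-H1 and C2-S9, and one breaks, O1-H1. C6-C2 is drawn triple on the left and double on the right, and S9-O1 single on the left and double on the right. So H1 moves from O1 to C6, and S9 becomes joined to C2. The step drawn here, read from left to right, is a syn addition of a sulfenic acid to an alkyne over five centres, giving the vinyl sulfoxide.

The drawing stops there, and for the rest we need the calculation, with two conventions to keep in mind. Unless something else is named, an energy here is an electronic energy at B3LYP-D3(BJ)/def2-SVP in the gas phase and a barrier is counted from the complex of the two partners. Also, by bond order is meant the Wiberg bond order in the IAO basis.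

Start with H1, the atom that travels from one partner to the other. Do O1-H1 and C6-H1 change together, or one after the other? Along the path O1-H1 and C6-H1 change together. Along the path the bonds change in one stage. And how do O1-H1 and C2-S9 stand against each other at the transition state? O1-H1 and C2-S9 are about equally far along at the transition state.

Where on the path does the transition state lie? 46% of the stretch of the path in which the bonds change lies before the transition state. Judged by how far the bond changes have come at the transition state, 41% on average (under 40% early, over 60% late), the transition state is central; the per cent of the stretch says where it lies on the way, which is another measure.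

How high is it? The climb to that saddle point comes out as a barrier of 14.9 kcal/mol at B3LYP-D3(BJ)/def2-SVP in the gas phase, in electronic energy, above the complex of the two partners. Beside it stands a barrier of 19.0 kcal/mol at ωB97M-V/def2-TZVP//B3LYP-D3(BJ)/def2-SVP in the gas phase, in electronic energy, above the complex of the two partners.

Now walk along the path with your eye on H1, on O1 and C6 to either side of it, and on S9 and C2. Once 50% of the stretch of the path in which the bonds change lies behind, the electronic energy at B3LYP-D3(BJ)/def2-SVP in the gas phase has come to 13.6 kcal/mol above the complex of the two partners; C6-H1 measures 1.27 Å (bond order 0.56), C2-S9 measures 2.44 Å (0.39), O1-H1 measures 1.33 Å (0.34). Stay with the same atoms, and read H1 against O1 once more. Once 96% of that stretch lies behind, the energy has come to -10.1 kcal/mol; C6-H1 measures 1.10 Å (bond order 0.89), C2-S9 measures 2.03 Å (0.72), O1-H1 measures 1.98 Å (0.05). The path goes on beyond the point at 96% of that stretch: the energy there is still 7.7 kcal/mol above the minimum at the product end of the path. The step as a whole carries a -17.8 kcal/mol reaction energy at B3LYP-D3(BJ)/def2-SVP in the gas phase, in electronic energy, between the minima at the two ends of the path. A basis as small as def2-SVP describes oxidised sulfur poorly. On the same geometries the more reliable ωB97M-V/def2-TZVP gives this step a reaction energy of -25.0 kcal/mol.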